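`CS[c:7]1[cH:5]cc[c:8]([O:10][CH2:1][CH:9]=[CH2:3])[cH:4]1`

Two bonds carry this step: C4-C3 forms and O10-C1 breaks. In the reactant `CS[c:7]1[cH:5]cc[c:8]([O:10][CH2:1][CH:9]=[CH2:3])[cH:4]1` the allyl group hangs on the ring oxygen O10 through C1, and its free methylene end is C3. In the product `CS[C:7]1=[CH:5]C=C[C:8](=[O:10])[C@H:4]1[CH2:3][CH:9]=[CH2:1]` the allyl chain is attached through C3 to the ring carbon C4, which lies between C8 and the carbon C7 that bears the methylthio group. Along the way C8-O10 rises to a double bond and C1-C9 rises to a double bond, while C9-C3 drops to a single bond. The atoms C1, C9, C3, C4, C8 and O10 close a ring of six at the transition state, in a chair shape; the change at C5-C7 lies outside that ring. How high is the saddle point, and how does the figure depend on the kind of energy and on the starting point of the count?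

The convention comes first: energies are given in electronic energy at ωB97M-V/def2-TZVP//B3LYP-D3(BJ)/def2-SVP in the gas phase, unless something else is named, and a barrier is counted from the reactant at its lowest located minimum. The saddle point then stands at a barrier of 38.0 kcal/mol in electronic energy above the reactant at its lowest located minimum at ωB97M-V/def2-TZVP//B3LYP-D3(BJ)/def2-SVP in the gas phase. Zero-point energy is the vibrational energy that a molecule keeps even in its lowest vibrational state. With this term included, the computed value is a barrier of 36.7 kcal/mol in electronic energy with zero-point energy above the reactant at its lowest located minimum at ωB97M-V/def2-TZVP//B3LYP-D3(BJ)/def2-SVP in the gas phase. For the thermal terms, going from electronic energy to enthalpy at B3LYP-D3(BJ)/def2-SVP in the gas phase lowers the barrier, counted from the reactant at its lowest located minimum, by 1.7 kcal/mol. The next kind yields a barrier of 38.0 kcal/mol in free energy (harmonic, 1 atm) above the reactant at its lowest located minimum at ωB97M-V/def2-TZVP//B3LYP-D3(BJ)/def2-SVP in the gas phase. With the standard state changed, the calculation finds a barrier of 38.0 kcal/mol in free energy (harmonic, 1 M) above the reactant at its lowest located minimum at ωB97M-V/def2-TZVP//B3LYP-D3(BJ)/def2-SVP in the gas phase.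

The starting point is the other choice. The path that leads down from the saddle point ends at a minimum of the allyl ether of its own, and counting from there gives a barrier of 37.1 kcal/mol in electronic energy above the minimum at the reactant end of the path at ωB97M-V/def2-TZVP//B3LYP-D3(BJ)/def2-SVP in the gas phase. What remains is the treatment of the low vibrational modes, and with it the result is a barrier of 37.4 kcal/mol in free energy (low modes after Grimme, 1 atm) above the reactant at its lowest located minimum at ωB97M-V/def2-TZVP//B3LYP-D3(BJ)/def2-SVP in the gas phase.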